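Notes to self on the carboxyl shift in `C=N/[C:8](N)=[C:9](/[C:2](=O)O)[NH2:3]`. Start with what the drawing shows. C8 and C9 are joined by a double bond. C8 carries an amino group and the nitrogen of a methylene imine. C9 carries the amino nitrogen N3 and the carboxylic acid group, whose carbon is C2. In the product `C=N[C:8](N)([C:2](=O)O)[C-:9]=[NH2+:3]` the acid group sits on C8, which now has four single bonds, and C9 is drawn with a negative formal charge next to a positively charged N3. So C2-C8 forms and C2-C9 breaks. As drawn, C9-C8 drops to a single bond and C9-N3 rises to a double bond. The three carbons C2, C8 and C9 make up a ring of three atoms at the transition state.

What would one expect from the structures alone? The forecaster reasoned that the reactant profits from conjugation between the amino groups and the acid group, and that the product gives this up and separates charge with no solvent to help. It reasoned that the step should therefore cost a lot of energy, and that the barrier should exceed what pericyclic reactions usually need. The forecaster judged the carboxyl carbon to be a poor migrating group that would have to bridge both carbons. Because the product was expected to lie high above the reactant, the forecaster expected a late transition state. It pictured the new contact to C8 growing while the old bond to C9 was still partly there, so that bond forming would come before bond breaking. It also expected a single continuous passage with no hidden intermediate.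

Conventions before any number: the level is B3LYP-D3(BJ)/def2-SVP in the gas phase and the energies are given in electronic energy, unless something else is named; a barrier is counted from the minimum at the reactant end of the path. Also, charges are IAO charges and bond orders are Wiberg bond orders in the IAO basis.

Now along the path, watching where C2 stands between its two neighbours. Near the start of the stretch, at 24% of the stretch of the path in which the bonds change the electronic energy at B3LYP-D3(BJ)/def2-SVP in the gas phase is 43.6 kcal/mol above the minimum at the reactant end of the path, with C2-C8 at 2.12 Å (bond order 0.11), C2-C9 at 1.51 Å (1.02).

Next question: how high is the top? The calculation gives a 64.9 kcal/mol barrier in electronic energy above the minimum at the reactant end of the path at B3LYP-D3(BJ)/def2-SVP in the gas phase. Single points on the same geometries give a 63.2 kcal/mol barrier in electronic energy above the minimum at the reactant end of the path at ωB97M-V/def2-TZVP//B3LYP-D3(BJ)/def2-SVP in the gas phase. On the height: the blind forecast of 48.0 kcal/mol for the barrier in electronic energy above the minimum at the reactant end of the path at B3LYP-D3(BJ)/def2-SVP in the gas phase lies 16.9 kcal/mol under the calculated value.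

Where along the stretch does that top sit? The calculation says that the transition state comes at 66% of the stretch of the path in which the bonds change. On the position: the blind forecast that the transition state would be late does not hold: judged by how far the bond changes have come, the transition state is central.

Which of the two bonds to C2 moves first? By the calculation, C2-C9 is half changed at 61% of the stretch of the path in which the bonds change, and C2-C8 is half changed at 62% of that stretch. On the sequence: the blind forecast that C2-C8 would change before C2-C9 along the path does not hold: along the path C2-C9 and C2-C8 change together.

Then look at the product end, again at C2 and its two partners. There, at 98% of the stretch of the path in which the bonds change the electronic energy at B3LYP-D3(BJ)/def2-SVP in the gas phase is 53.6 kcal/mol above the minimum at the reactant end of the path, with C2-C8 at 1.60 Å (bond order 0.82), C2-C9 at 2.21 Å (0.07).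

Last thing to check is whether anything interrupts the passage. On the shape of the path: the blind forecast that the path would run in one stage holds: the path runs in one stage.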